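What happens, bond by bond, in this five-membered ring, and how high is the climb?

Take the drawing first: `Fc1c(F)c(F)c([C:10]2=[C:3](Cl)[C:2](=[O:8])[C:1](=[O:4])[O:5]2)c(F)c1F>>[O+:4]#[C-:1].Fc1c(F)c(F)c([C:10](=[O:5])[C:3](Cl)=[C:2]=[O:8])c(F)c1F`. The ring holds five atoms: O5, C1, C2, C3 and C10. C1 carries the carbonyl oxygen O4 and sits between the ring oxygen O5 and C2. C2 carries the carbonyl oxygen O8. C3 bears the chlorine, C10 bears the pentafluorophenyl group, and these two carbons share the ring's double bond.

As drawn, from left to right, this step is a loss of carbon monoxide from a furan-2,3-dione to an alpha-oxoketene.

Two bonds break: O5-C1 and C1-C2. C1 leaves with O4 as carbon monoxide. In the drawn ketene, O5-C10 rises to a double bond, C3-C10 drops to a single bond and C2-C3 rises to a double bond; in the carbon monoxide, C1-O4 rises to a triple bond.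

From the structures alone, a forecaster made a plan of the path. The forecaster reasoned that C1-C2 between the two carbonyl carbons would be the weakest ring bond and would lengthen first. It reasoned that O5-C1 would be stiffer from the partial double-bond character lent by the oxygen lone pair and would lag. The forecaster pictured the ring opening at C1-C2 and O5-C1 rupturing only then, in two recognisable stages of bond change. The forecaster expected a transition state roughly midway between reactant and product. The forecaster reasoned that carbon monoxide would be a poor leaving fragment until both bonds had stretched, and it guessed a barrier from that.

Now walk the path from the reactant end. What follows is electronic energy at B3LYP-D3(BJ)/def2-SVP in the gas phase wherever nothing else is named, with each barrier counted from the minimum at the reactant end of the path. By bond order is meant the Wiberg bond order in the IAO basis. Keep your eye on C1 and its two ring bonds: 2% into the stretch of the path in which the bonds change, the electronic energy at B3LYP-D3(BJ)/def2-SVP in the gas phase stands at 6.3 kcal/mol above the minimum at the reactant end of the path; O5-C1 is 1.49 Å long (bond order 0.86), C1-C2 is 1.61 Å long (0.84).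

Where does the transition state lie? The transition state lies at 50% of the stretch of the path in which the bonds change. Return to O5-C1 and C1-C2: 50% into the stretch of the path in which the bonds change, the electronic energy at B3LYP-D3(BJ)/def2-SVP in the gas phase stands at 30.0 kcal/mol above the minimum at the reactant end of the path; O5-C1 is 2.16 Å long (bond order 0.19), C1-C2 is 2.09 Å long (0.35).

At 50% of that stretch the path is not yet at its end: the energy there lies 8.8 kcal/mol above the minimum at the product end of the path. The calculation gives a 21.2 kcal/mol reaction energy in electronic energy between the minima at the two ends of the path at B3LYP-D3(BJ)/def2-SVP in the gas phase.

How far have the two breaking bonds moved at the transition state? The blind forecast that the transition state would be central does not hold: the two breaking bonds have made 71% of their change in bond order at the transition state, on average: by that measure (under 40% early, over 60% late) it is late; where it lies on the way, in per cent of the stretch, is another measure.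

Do the two bonds change together or one after the other? The blind forecast that C1-C2 would change before O5-C1 along the path does not hold: along the path O5-C1 changes before C1-C2. O5-C1 reaches half of its change at 22% of the stretch of the path in which the bonds change, and C1-C2 reaches half of its change at 43% of that stretch.

On the shape of the path, the blind forecast that the path would run in two stages does not hold: the path has a single stage.

How high is the climb? The climb comes out as a 29.2 kcal/mol barrier in electronic energy above the minimum at the reactant end of the path at ωB97M-V/def2-TZVP//B3LYP-D3(BJ)/def2-SVP in the gas phase. Next to it stands a 30.0 kcal/mol barrier in electronic energy above the minimum at the reactant end of the path at B3LYP-D3(BJ)/def2-SVP in the gas phase. The blind forecast of 31.0 kcal/mol for the barrier in electronic energy above the minimum at the reactant end of the path at B3LYP-D3(BJ)/def2-SVP in the gas phase was 1.0 kcal/mol too high, which counts as a hit.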